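How high is the barrier for carrying a naphthalene past a chromone about the single bond that joins them? We begin at the board with the drawing. `c1cc2[c:3]([cH:6]c1)[c:5]([cH:4]cc2)-[c:2]1[o:1]c2ccccc2c([c:8]1[O:9][C@@H]1O[C@H](COC(C)=O)[C@H]([C@H](OC(C)=O)[C@H]1OC(C)=O)OC(C)=O)=O` The bond that turns is C2-C5: C2 sits in the oxygen ring of the chromone, and C5 sits in the naphthalene. OrbMol v2 (a neural network potential) produced energies and coordinates. We keep reading around the axis and find the ketone of the chromone on the carbon bonded to C8, with the fused benzene ring beyond it. A six-membered sugar ring hangs from O9, dressed with acetate esters and an acetoxymethyl arm. What happens here is a biaryl-type turn through the plane. We now list what flanks the turning bond. Of the four atoms beside the axis, C3 belongs to a fused ring, C4 bears a hydrogen, C8 bears an ether oxygen and O1 is bare. We call the hydrogen on C4 H4, and H6 is the one on the ring carbon bonded to C3. The drawing leaves several things open. Which edge meets which as the rings cross? How far do the rings turn on either side of the crossing? How near do the edge atoms come? Does the frame around the axis give way? At the saddle point C8 faces C4 and O1 faces C3. A second flat form, C8 beside C3, was left out. We follow the turn through its three points. At the transition state the twist of one ring against the other comes to 5°; it is about 55° in the form it leaves and about 55° in the form it reaches. The dihedral angle C8-C2-C5-C3 measures 175° at the saddle point. We take the crossing one edge at a time. On the edge where C8 faces C4, the closest contact at the saddle point is O9···H4 at 2.01 Å. At the transition state, where O1 meets C3, O1···H6 is down to 2.04 Å. Then we check the frame itself. The angle C2-C5-C3 goes from 121° in the form it leaves to 124° at the saddle point and to 123° in the form it reaches. At the saddle point C2-C5 stands at 1.49 Å; it is 1.48 Å in the form it leaves and 1.48 Å in the form it reaches. That leaves the energies, and one last question: do the two ends of the path lie level? Barriers count from the starting form, in gas-phase electronic energy. The crossing costs us a barrier of 14.2 kcal/mol. The path began from one starting conformer. End minus start comes to 0.3 kcal/mol, and the two count as level. The potential stands in for ωB97M-V in def2-TZVPD.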